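I start with the bonds in `FC(F)(F)[C:7]#[CH:4].C[B:3](C)[Cl:2]>>C[B:3](C)/[CH:4]=[C:7](/C(F)(F)F)[Cl:2]`. C4-B3 forms. C7-Cl2 forms. B3-Cl2 breaks. Carbons C4 and C7 are joined by a triple bond on the left and a double bond on the right. The step drawn here, read from left to right, is a haloboration of an alkyne, boron and the halogen adding to one side over four centres.

Now I read the partners. In `[CH:4]#[C:7]C(F)(F)F`, C7 carries the trifluoromethyl group and C4 carries the hydrogen. In `C[B:3](C)[Cl:2]`, B3 carries two methyl groups and Cl2. In `C[B:3](C)/[CH:4]=[C:7](\[Cl:2])C(F)(F)F`, B3 keeps both methyl groups and sits on C4, while Cl2 sits on C7. So one boron-chlorine bond is traded for two new bonds to the alkyne carbons.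

Four questions stand open. How high is the climb to the saddle point? From which zero do I count it? Does the number stay put when I change the method on the same structures? Does a continuum around the molecules move it?

I commit to one convention now: barriers are counted from the separated molecules; unless something else is named they are given in electronic energy, in the gas phase, at ωB97M-V/def2-TZVP//B3LYP-D3(BJ)/def2-SVP. On that footing the calculation gives a barrier in electronic energy above the separated molecules at ωB97M-V/def2-TZVP//B3LYP-D3(BJ)/def2-SVP in the gas phase that comes to 22.3 kcal/mol.

Next, the zero. That count began with the two molecules apart. Same saddle point, other zero. The second count gives a barrier in electronic energy above the complex of the two partners at ωB97M-V/def2-TZVP//B3LYP-D3(BJ)/def2-SVP in the gas phase that comes to 24.9 kcal/mol.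

I want the distance between the two zeros on the structures' own method too. Counted from the complex of the two partners the barrier in electronic energy at B3LYP-D3(BJ)/def2-SVP in the gas phase is 4.3 kcal/mol higher than counted from the separated molecules. The depth of the complex is no sharp number here: in a double-zeta basis close partners borrow each other's basis functions, and that lowers both the complex and the transition state by a few kcal/mol against the separated molecules.

The method comes next. I line up all five values in one row. Keeping the structures of the saddle point and of the minima on both sides as B3LYP-D3(BJ)/def2-SVP gave them, the barrier in electronic energy above the separated molecules in the gas phase is 19.0 kcal/mol at B3LYP-D3(BJ)/def2-SVP, 22.9 kcal/mol at B3LYP-D3(BJ)/def2-TZVP, 20.8 kcal/mol at M06-2X/6-31G(d), 18.6 kcal/mol at PBE0-D3(BJ)/def2-TZVP and 22.3 kcal/mol at ωB97M-V/def2-TZVP.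

I take the changes one at a time. In electronic energy in the gas phase, the change from B3LYP-D3(BJ)/def2-SVP to B3LYP-D3(BJ)/def2-TZVP//B3LYP-D3(BJ)/def2-SVP raises the barrier, counted from the separated molecules, by 3.9 kcal/mol. Next comes a second swap: in electronic energy in the gas phase, the change from B3LYP-D3(BJ)/def2-SVP to M06-2X/6-31G(d)//B3LYP-D3(BJ)/def2-SVP raises the barrier, counted from the separated molecules, by 1.8 kcal/mol. A third swap remains: in electronic energy in the gas phase, the change from B3LYP-D3(BJ)/def2-SVP to PBE0-D3(BJ)/def2-TZVP//B3LYP-D3(BJ)/def2-SVP moves the barrier, counted from the separated molecules, by 0.4 kcal/mol, which counts as about the same.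

The last question is the surrounding medium. Two continuum models and two liquids give four cases. In the first case, going from the gas phase to a conductor-like polarizable continuum model of acetonitrile at B3LYP-D3(BJ)/def2-SVP, in electronic energy, moves the barrier, counted from the separated molecules, by 0.1 kcal/mol, which counts as about the same. In the second, going from the gas phase to the SMD (solvation model based on density) continuum model of acetonitrile at B3LYP-D3(BJ)/def2-SVP, in electronic energy, moves the barrier, counted from the separated molecules, by 0.6 kcal/mol, which counts as about the same. In the third, going from the gas phase to a conductor-like polarizable continuum model of toluene at B3LYP-D3(BJ)/def2-SVP, in electronic energy, moves the barrier, counted from the separated molecules, by 0.0 kcal/mol, which counts as about the same. In the fourth, going from the gas phase to the SMD (solvation model based on density) continuum model of toluene at B3LYP-D3(BJ)/def2-SVP, in electronic energy, moves the barrier, counted from the separated molecules, by 0.2 kcal/mol, which counts as about the same.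

Where does the step lead? The step ends with a reaction energy in electronic energy between the minima at the two ends of the path at B3LYP-D3(BJ)/def2-SVP in the gas phase that comes to -15.3 kcal/mol. It also carries a reaction energy in electronic energy between the minima at the two ends of the path at ωB97M-V/def2-TZVP//B3LYP-D3(BJ)/def2-SVP in the gas phase that comes to -14.3 kcal/mol.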